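The bonds to be made and broken can be read from `C1CC1[N+:4](=[CH2:2])[O-:5].CC/[CH:6]=[N:9]/C>>CC[C@@H:6]1[CH2:2][N:4](C2CC2)[O:5][N:9]1C`. As drawn, from left to right, this step is a 1,3-dipolar cycloaddition of a nitrone to an imine. This way round is one of two ways in which these two partners could add; calculation alone does not settle which way such partners take in an experiment. Two new bonds form: C2-C6 joins the methylene carbon of the nitrone to the imine carbon, and O5-N9 joins the nitrone oxygen to the imine nitrogen. C2-N4 drops to a single bond, and C6-N9 drops to a single bond. In the nitrone, N4 carries the formal positive charge and O5 the formal negative charge. N4 also bears a cyclopropyl group, a three-membered carbon ring, and C2 is a methylene end with two hydrogens. In the imine, C6 bears an ethyl group and one hydrogen, and N9 bears a methyl group. The product carries no formal charges. Its five-membered ring runs C2, N4, O5, N9, C6, with the oxygen between the two nitrogens. C6 is a stereocentre in the product, drawn with one defined configuration. The structures are the gas-phase ones throughout, and a solvent model is laid on them in single-point calculations; each barrier stands above the separated molecules; all barriers rest on electronic energies from B3LYP-D3(BJ)/def2-SVP. In the gas phase this step's barrier is 16.2 kcal/mol; in a conductor-like polarizable continuum model of toluene it is 17.4 kcal/mol; that makes a shift of +1.2 kcal/mol. In the class as counted, 65 steps, the barrier shifts by a median of +1.9 kcal/mol, in eight of ten steps by +1.2 kcal/mol to +2.5 kcal/mol; this step is not one of the counted; it lies at the lower edge of that span. If a further step of this class is in question, the barrier in the gas phase plus 1.9 kcal/mol serves as the estimate of the one in the conductor-like model of toluene, the margin being 0.7 kcal/mol, the span's greatest distance from the median; the margin takes up the spread of the shift: how near a continuum model comes to a real solvent is another matter. Taking this step as the case, 16.2 kcal/mol plus 1.9 kcal/mol is 18.1 kcal/mol; in the conductor-like model of toluene the calculation finds 17.4 kcal/mol, and that leaves 0.7 kcal/mol, inside the margin; had nothing been added, 1.2 kcal/mol would lie between the two.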